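`c1cncc(C[C:6](=[O:2])[CH2:3][SiH3:8])c1>>c1cncc(C[C:6]([O:2][SiH3:8])=[CH2:3])c1`

`CCOC(=O)C[C:6](=[O:2])[CH2:3][SiH3:8]>>CCOC(=O)C[C:6]([O:2][SiH3:8])=[CH2:3]`

Read from left to right, both reactions drawn here are of one class: each is a 1,3-shift of a silyl group from carbon to oxygen.

One change separates the two structures: the 3-pyridyl member carries a 3-pyridyl group where the ethoxycarbonyl member carries an ethoxycarbonyl group. The rest of each reactant is shared. Both are ketones, with the carbonyl carbon C6 doubly bonded to O2 and bearing two carbon arms. One arm is the methylene C3, which holds the silyl group through Si8. The other arm is an unlabelled methylene, and the changed group hangs on that carbon. It therefore sits on no reacting atom but on a neighbour of one: it is one carbon removed from C6. In the 3-pyridyl member it is a six-membered ring with one nitrogen, attached at a ring carbon with one ring carbon between it and the nitrogen. In the ethoxycarbonyl member it is an ester group, whose own carbonyl carbon is attached to the methylene and carries an ethoxy oxygen.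

In both reactions Si8-O2 forms and Si8-C3 breaks. C3-C6 rises to a double bond and C6-O2 drops to a single bond. Each product is a silyl enol ether with a terminal methylene at C3; the pyridine ring and the ester group stand as in the reactants.

No structure is optimised anew for either level: the geometries are those of B3LYP-D3(BJ)/def2-SVP; which barrier is the lower is said only for gaps over 1.0 kcal/mol; the zero of both barriers is the reactant at its lowest located minimum; electronic energy and the gas phase hold for every barrier here.

At B3LYP/def2-SVP the barrier is 30.6 kcal/mol for the 3-pyridyl member and 32.8 kcal/mol for the ethoxycarbonyl member: the 3-pyridyl member has the lower one, by 2.2 kcal/mol.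

The 3-pyridyl member's barrier stands at 33.1 kcal/mol and the ethoxycarbonyl member's at 33.0 kcal/mol at B3LYP-D3(BJ)/def2-SVP: the two lie 0.1 kcal/mol apart, too close to call.

Between B3LYP/def2-SVP and B3LYP-D3(BJ)/def2-SVP the two barriers move by +2.5 kcal/mol (the 3-pyridyl member) and +0.2 kcal/mol (the ethoxycarbonyl member): the gap (the ethoxycarbonyl member's barrier less the 3-pyridyl member's) goes from +2.2 kcal/mol to -0.1 kcal/mol and so moves by 2.3 kcal/mol.

Across 196 counted pairs of 185 reactions in this class, the median size of a barrier's move is 0.7 kcal/mol, that of a gap's move 0.5 kcal/mol; 1.2 kcal/mol or less holds for eight of ten gaps; where the gap is called at B3LYP/def2-SVP, in 139 pairs, the order holds at B3LYP-D3(BJ)/def2-SVP in 109, turns in 2 and is too close to call in 28; this pair is one of those counted.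

With a further pair of the class in view, what the gap is at B3LYP/def2-SVP serves as the estimate at B3LYP-D3(BJ)/def2-SVP, and 1.2 kcal/mol is what eight of ten keep within; a single barrier moves further, though by less than twice as much: 0.7 kcal/mol in the median against 0.5 kcal/mol; these numbers leave aside how near either level comes to the truth.

For this pair the gap's move is 2.3 kcal/mol: beyond the 1.2 kcal/mol of eight in ten; the pair's order, called at B3LYP/def2-SVP, comes too close to call at B3LYP-D3(BJ)/def2-SVP.

How often such an estimate holds was counted on some computed cases of the class; for further cases it may hold less often.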